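Which groups sit on the reacting atoms? You read that off the drawing: `CNC(=O)[CH2:7][CH2:6][S@@:4](C)=[O:9]>>CNC(=O)[CH:7]=[CH2:6].C[S:4][OH:9]`. As drawn, from left to right, this step is a sulfoxide syn elimination. Start on the left, with the single molecule `CNC(=O)[CH2:7][CH2:6][S@@:4](C)=[O:9]`. C7 is a methylene carbon that carries the amide carbonyl, and the amide nitrogen bears a methyl group. C6 is the neighbouring methylene carbon, and it carries the sulfur S4. S4 bears a methyl group and the oxygen O9, and it is a stereocentre as drawn. What stands on the right? Two molecules: `[CH2:6]=[CH:7]C(=O)NC`, an unsaturated amide, and `C[S:4][OH:9]`, methanesulfenic acid. Which bonds are new? H7-O9 forms, and C7-C6 rises to a double bond. Which are gone? H7-C7 breaks, and C6-S4 breaks. The sulfur-oxygen bond, drawn double on the left, is drawn single on the right. Each reaction energy is the difference between the separate, relaxed molecules of the two sides: what the product side has, less what the reactant side has; energies, geometries and harmonic frequencies alike come from B3LYP-D3(BJ)/def2-SVP, gas phase; throughout this class one molecule becomes two. This step's reaction energy: 16.9 kcal/mol in electronic energy, 13.6 kcal/mol with zero-point energy; the correction is -3.3 kcal/mol. Every vibration keeps some energy even at absolute zero, its zero-point energy; one molecule ends as two, so some vibrations have turned into free motion, and the product side holds less zero-point energy. Taking every class together, over 8,144 computed steps in which one molecule becomes two, none larger than 24 non-hydrogen atoms, the correction has a median of -3.8 kcal/mol, and four in five lie between -5.0 kcal/mol and -2.4 kcal/mol; without a class to go by, the estimate is the electronic reaction energy less 3.8 kcal/mol, give or take 1.4 kcal/mol. -2.9 kcal/mol is the median correction of 93 counted steps of this one class; four in five of them lie from -3.2 kcal/mol to -2.5 kcal/mol; this step's own correction lies under that range. For a further step of the class: take 2.9 kcal/mol off its electronic reaction energy to obtain the one with zero-point energy; margin 0.4 kcal/mol, that range's farthest reach from its median; the two margins come from how far the corrections scatter; the error of the level itself is in neither. On this step the coarser rule gives 13.1 kcal/mol against 13.6 kcal/mol computed: 0.5 kcal/mol apart, inside the coarser rule's margin of 1.4 kcal/mol. With the class known, 16.9 kcal/mol less 2.9 kcal/mol comes to 14.0 kcal/mol, which leaves 0.4 kcal/mol to the computed 13.6 kcal/mol, inside the class's margin of 0.4 kcal/mol; on this step the class's rule is the closer of the two; since the class's margin is the longer side of the class's range, a step beyond the end nearer the median can still lie inside that margin.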